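`FC(F)(F)c1cccc(/[CH:3]=[CH:4]/[CH2:7][B:5](Cl)Cl)c1>>FC(F)(F)c1cccc([C@@H:3]([CH:4]=[CH2:7])[B:5](Cl)Cl)c1`

`N#CC/[CH:3]=[CH:4]/[CH2:7][B:5](Cl)Cl>>N#CC[C@H:3]([CH:4]=[CH2:7])[B:5](Cl)Cl`

Taken from left to right as drawn, each of the two reactions is a 1,3-borotropic shift of an allylboron compound.

In the 3-(trifluoromethyl)phenyl member and the cyanomethyl member alike, the reacting atoms are a chain of three carbon atoms, C3, C4 and C7, and a boron atom, B5, that carries two chlorine atoms. Each left-hand side is an open-chain alkene with its double bond between C3 and C4: B5 stands on the methylene carbon C7, which is bonded to C4. Each right-hand side is an isomer of its left-hand side: B5 stands on C3, which also carries one hydrogen and a terminal vinyl group made up of C4 and C7, and C3 is drawn as a stereocentre. The right-hand side has the B5-C3 bond, which the left-hand side lacks, and the B5-C7 bond is gone. Between the carbon atoms, C4-C3 drops to a single bond and C7-C4 rises to a double bond. The group that is changed from one member to the other stands on C3, an atom whose bonds change, on both sides. In the 3-(trifluoromethyl)phenyl member it is a benzene ring joined to C3 through one ring carbon, with the trifluoromethyl group on the ring carbon meta to that junction. In the cyanomethyl member it is a methylene carbon joined to C3, and that carbon carries the cyano group. On the left-hand side C3 lies two bonds from C7, the carbon bearing B5; on the right-hand side the group and B5 share C3.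

Which member has the lower, that is the more negative, reaction energy is said only for differences above 1.0 kcal/mol; one definition serves both members: right-hand side less left-hand side, taken between the reactant and the product, each at its lowest located minimum; the four reaction energies are computed at B3LYP-D3(BJ)/def2-SVP for the gas phase; structures are not part of the comparison: reactants and products are those of B3LYP-D3(BJ)/def2-SVP, and so are the harmonic frequencies; free energy is meant at 298.15 K, with each molecule as an ideal gas at 1 atm.

The 3-(trifluoromethyl)phenyl member has a reaction energy of 6.0 kcal/mol in electronic energy, the cyanomethyl member one of 1.7 kcal/mol: the cyanomethyl member is lower in reaction energy by 4.3 kcal/mol.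

For the reaction energy in free energy the calculation returns 6.3 kcal/mol for the 3-(trifluoromethyl)phenyl member and 2.8 kcal/mol for the cyanomethyl member: a difference of 3.5 kcal/mol, and the cyanomethyl member lies lower.

Subtracting the 3-(trifluoromethyl)phenyl member's reaction energy from the cyanomethyl member's gives the energy of a formal exchange: the cyanomethyl member's reaction forwards, the 3-(trifluoromethyl)phenyl member's backwards.

Between electronic energy and free energy the shifts in reaction energy are +0.3 kcal/mol for the 3-(trifluoromethyl)phenyl member, +1.1 kcal/mol for the cyanomethyl member; the difference was -4.3 kcal/mol and becomes -3.5 kcal/mol: a change of 0.8 kcal/mol.

The count for this class covers 128 pairs built from 93 reactions: by size, reaction energies shift by 0.7 kcal/mol in the median and differences change by 1.3 kcal/mol; eight in ten differences change by no more than 2.0 kcal/mol; 103 pairs can be ranked in electronic energy, and in free energy the ranking is unchanged in 96, reversed in none and lost, as too close, in 7; this pair was itself counted for the class.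

Given a further pair from this class, take the difference as it stands in electronic energy and use that value in free energy: eight pairs out of ten stay within 2.0 kcal/mol; in 96 of the 103 ranked pairs the lower member stays the same; single reaction energies are shifted no more than differences in this class: 0.7 kcal/mol against 1.3 kcal/mol in the median; agreement between the two settings is counted; the accuracy of the harmonic treatment is a separate matter.

Carried over unchanged, this pair's difference would be off by 0.8 kcal/mol, within the 2.0 kcal/mol allowed; the cyanomethyl member stays the lower member, in electronic energy and in free energy.

How often such an estimate holds was counted on some computed cases of the class; for further cases it may hold less often.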